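Bonds to make and break, straight off the drawing: `COC(=O)c1ccc([C:2]#[N+:3][N-:5][C:9](C)=[CH2:4])cc1>>COC(=O)c1ccc([C:2]2=[N:3][N:5]=[C:9](C)[CH2:4]2)cc1`.

The step drawn here, read from left to right, is a 1,5-electrocyclisation of an N-vinyl nitrile imine.

One bond is new, C2-C4, joining the carbon of the nitrile imine to the methylene end of the vinyl group. Nothing comes apart: every pair of atoms bonded on the left is still bonded on the right. The rest of the drawing's bookkeeping is bond multiplicity. C2-N3 is a triple bond on the left and drops to a double bond on the right. C9-C4 is the vinyl double bond and drops to a single bond. N5-C9 starts as a single bond and rises to a double bond.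

Left side: an open chain, neutral overall, running from the benzene ring through C2, N3 and N5 to C9, with a formal plus on N3 and a formal minus on N5. Right side: a five-membered ring of C2, N3, N5, C9 and C4, with the two nitrogens adjacent and no formal charges anywhere. In that ring C4 is the one carbon with four single bonds, flanked by C2 and C9.

Now the substituents. C2 carries the benzene ring, whose methyl ester group stands para to C2. C9 carries a methyl group. C4 carries two hydrogens and nothing else.

Reaction energies are differences between the reactant and the product, each at its lowest located minimum; the energies are electronic, in the gas phase; both levels are run on one set of geometries, from B3LYP-D3(BJ)/def2-SVP.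

From B3LYP-D3(BJ)/def2-SVP to ωB97M-V/def2-TZVP this step's reaction energy goes from -40.0 kcal/mol to -51.9 kcal/mol: a shift of -11.9 kcal/mol.

For this class (133 counted steps), the same change of level shifts the reaction energy by -11.2 kcal/mol in the median, by -12.4 kcal/mol to -10.3 kcal/mol in eight of ten; among those counted, this step lies inside that span.

For a further step of this class, the class's rule gives that step's reaction energy at ωB97M-V/def2-TZVP as the one at B3LYP-D3(BJ)/def2-SVP less 11.2 kcal/mol, allowing 1.2 kcal/mol (how far that span reaches from its median); the margin tells how well the one level can stand in for the other in this class, not how accurate either is.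

Worked on this step, -40.0 kcal/mol less 11.2 kcal/mol makes -51.2 kcal/mol, against -51.9 kcal/mol at ωB97M-V/def2-TZVP, 0.7 kcal/mol away, inside the margin.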